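A: We begin at the reactant end of the path, with every bond as drawn: `COC(OC)/[C:3](=[CH:9]/[CH-:7][N+:6]#[C:10]C)[CH3:2]>>COC(OC)[C:3](/[CH:9]=[CH:7]\[N:6]=[CH:10]\C)=[CH2:2]`. The step drawn here, read from left to right, is a [1,6] shift of hydrogen from a methyl group, cis to the dipole on the far carbon of the vinyl group, to the nitrile carbon of a C-vinyl nitrile ylide, giving a 2-azatriene.

B: Take the left side atom by atom. What carries what?

A: C3 holds the methyl carbon C2 and the dimethoxymethyl group, and it is double-bonded to C9. C9 joins C7, the carbon with the formal minus charge. C7 is bonded to N6, which has the formal plus charge and a triple bond to C10. C10 carries a methyl group of its own. H2 sits on C2.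

B: And the right side?

A: C3 now bears a methylene end, C9 and C7 share a double bond, and N6 is double-bonded to C10, which holds the former H2 and its methyl group. The formal charges are gone.

B: So which bonds must change as drawn?

A: H2-C2 breaks and H2-C10 forms. C2-C3 rises to a double bond, C3-C9 drops to a single bond, and C9-C7 rises to a double bond. The triple bond between nitrogen and carbon becomes a double bond. The chain from C2 through C3, C9, C7 and N6 to C10 holds six atoms.

B: Agree on terms for the numbers, please.

A: Unless something else is named, an energy here is an electronic energy at B3LYP-D3(BJ)/def2-SVP in the gas phase and a barrier is counted from the minimum at the reactant end of the path. Bond orders are Wiberg bond orders in the IAO basis and charges are IAO charges.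

B: Where does H2 stand between C2 and C10 at the start of the stretch?

A: 1% of the way along the stretch of the path in which the bonds change, the electronic energy at B3LYP-D3(BJ)/def2-SVP in the gas phase lies 4.2 kcal/mol above the minimum at the reactant end of the path; H2-C10 measures 2.14 Å (bond order 0.05), H2-C2 measures 1.11 Å (0.90).

B: Where does the transition state lie?

A: 61% of the stretch of the path in which the bonds change lies before the transition state. At the transition state the two forming and breaking bonds stand, on average, at 44% of their change in bond order; under 40% counts as early and over 60% as late, so it is central; the per cent of the stretch measures something else, the place on the way.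

B: How high is it?

A: The climb comes out as a barrier of 11.8 kcal/mol in electronic energy above the minimum at the reactant end of the path at B3LYP-D3(BJ)/def2-SVP in the gas phase. Beside it stands a barrier of 14.1 kcal/mol in electronic energy above the minimum at the reactant end of the path at ωB97M-V/def2-TZVP//B3LYP-D3(BJ)/def2-SVP in the gas phase. The path runs in one stage.

B: Stay with H2 on the far side of the transition state. Where does it stand between C10 and C2?

A: 74% of the way along the stretch of the path in which the bonds change, the electronic energy at B3LYP-D3(BJ)/def2-SVP in the gas phase lies 6.1 kcal/mol above the minimum at the reactant end of the path; H2-C10 measures 1.17 Å (bond order 0.72), H2-C2 measures 1.60 Å (0.20). The point at 74% of that stretch is not the path's end: its energy stands 22.3 kcal/mol above the minimum at the product end of the path. The step has a -16.2 kcal/mol reaction energy in electronic energy between the minima at the two ends of the path at B3LYP-D3(BJ)/def2-SVP in the gas phase.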